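Take the bonds that have to be made and broken in this reaction: `O=C(c1ccc([N+](=O)[O-])cc1)[C@H]1C[C@@H:5]2[N:2]=[N:3][C@H:8]1[CH:6]=[N:9]2>>O=C(c1ccc([N+](=O)[O-])cc1)[C@H]1C[CH:5]=[N:9][CH:6]=[CH:8]1.[N:3]#[N:2]`. You will find no bond drawn between two atoms that were apart at the start; C8-N3 and N2-C5 are the two that break. As drawn, from left to right, this step is a retro-Diels-Alder loss of dinitrogen from the bicyclic adduct of an azine and an alkene.

Now read the reactant with me, `O=C(c1ccc([N+](=O)[O-])cc1)[C@H]1C[C@@H:5]2[N:2]=[N:3][C@H:8]1[CH:6]=[N:9]2`. C5 and C8 are the bridgeheads, and three bridges of two atoms each run between them. One bridge is N2 and N3, doubly bonded to each other. Another is N9 and C6, also doubly bonded. The third is a carbon bridge: a methylene group on C5 and, on C8, a ring carbon that bears the para-nitrobenzoyl group. Count the bonds at each bridgehead: besides its hydrogen, C5 holds N2, N9 and the methylene carbon, and C8 holds N3, C6 and the ring carbon with the acyl group. Notice that each bond that breaks ties one end of the nitrogen bridge to a bridgehead: N2 to C5, N3 to C8.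

Now go to the other side of the arrow. N2 and N3 leave as dinitrogen, `[N:3]#[N:2]`, and N3-N2 rises to a triple bond. What stays behind is a six-membered ring, `O=C(c1ccc([N+](=O)[O-])cc1)[C@@H]1[CH:8]=[CH:6][N:9]=[CH:5]C1`. Going round it you meet C5, N9, C6, C8 and the two carbons of the old carbon bridge. In that ring C5-N9 rises to a double bond, C8-C6 rises to a double bond, and N9-C6 drops to a single bond. The para-nitrobenzoyl group stays on its ring carbon on both sides of the arrow.

Everything from here on comes from the calculation. The level is B3LYP-D3(BJ)/def2-SVP in the gas phase and the energies are given in electronic energy, unless something else is named; a barrier is counted from the minimum at the reactant end of the path. The charges are IAO charges and the bond orders are of Wiberg's kind, in the IAO basis.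

Put your eye on C8-N3 and N2-C5. At 25% of the stretch of the path in which the bonds change the electronic energy at B3LYP-D3(BJ)/def2-SVP in the gas phase is 7.2 kcal/mol above the minimum at the reactant end of the path, with C8-N3 at 1.85 Å (bond order 0.58), N2-C5 at 1.76 Å (0.62).

Where does the transition state lie? The transition state lies at 27% of the stretch of the path in which the bonds change. Judged by how far the bond changes have come, the transition state is early.

How high is the barrier? The calculation gives a barrier of 7.2 kcal/mol in electronic energy above the minimum at the reactant end of the path at B3LYP-D3(BJ)/def2-SVP in the gas phase. Right beside it stands a barrier of 10.6 kcal/mol in electronic energy above the minimum at the reactant end of the path at ωB97M-V/def2-TZVP//B3LYP-D3(BJ)/def2-SVP in the gas phase. The path has a single stage.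

Come back to C8-N3 and N2-C5 once more. At 74% of the stretch of the path in which the bonds change the electronic energy at B3LYP-D3(BJ)/def2-SVP in the gas phase is 13.0 kcal/mol below the minimum at the reactant end of the path, with C8-N3 at 2.31 Å (bond order 0.11), N2-C5 at 2.26 Å (0.12).

Mind this: the point at 74% of that stretch is not the path's end: its energy stands 21.0 kcal/mol above the minimum at the product end of the path. The step as drawn has a -34.0 kcal/mol reaction energy in electronic energy between the minima at the two ends of the path at B3LYP-D3(BJ)/def2-SVP in the gas phase.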